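Question: for the ring closure `CC(=O)[N-:2][N+:9](C)=[CH2:8].CO[C:5]#[C:4]C>>CO[C:5]1=[C:4](C)[CH2:8][N:9](C)[N:2]1C(C)=O`, how does the computed barrier differ among the levels applied to it?

Answer. C8-C4 forms and N2-C5 forms. These are the two new bonds, and no bond of either reactant is cut entirely. The first reactant, `CC(=O)[N-:2][N+:9](C)=[CH2:8]`, carries a formal negative charge on N2 and a formal positive charge on N9, and its methylene end is C8. The second reactant, `CO[C:5]#[C:4]C`, holds the triple bond between C4 and C5, with a methyl group on C4 and a methoxy group on C5. C8-N9 drops to a single bond. C4-C5 drops to a double bond. In the product `CO[C:5]1=[C:4](C)[CH2:8][N:9](C)[N:2]1C(C)=O` the atoms C5, C4, C8, N9 and N2 make up a five-membered ring, and both formal charges are gone. N2 keeps its acetyl group and N9 its methyl group.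

The saddle point and the minima on both sides of it were optimised at B3LYP-D3(BJ)/def2-SVP in the gas phase, and every other level enters as a single point on those structures. How high is the barrier there, and what does each of the other levels do to it? On the convention, energies are given in electronic energy at B3LYP-D3(BJ)/def2-SVP in the gas phase, unless something else is named, and a barrier is counted from the complex of the two partners.

The shifts are taken with the geometry's own level as the point of departure. With the same functional name and the other basis set, in electronic energy in the gas phase, the change from B3LYP-D3(BJ)/def2-SVP to B3LYP-D3(BJ)/def2-TZVP//B3LYP-D3(BJ)/def2-SVP raises the barrier, counted from the complex of the two partners, by 2.0 kcal/mol. For the next level in the series, in electronic energy in the gas phase, the change from B3LYP-D3(BJ)/def2-SVP to ωB97M-V/def2-TZVP//B3LYP-D3(BJ)/def2-SVP raises the barrier, counted from the complex of the two partners, by 3.2 kcal/mol. For the remaining one, in electronic energy in the gas phase, the change from B3LYP-D3(BJ)/def2-SVP to ωB97X-D/def2-TZVP//B3LYP-D3(BJ)/def2-SVP raises the barrier, counted from the complex of the two partners, by 4.2 kcal/mol.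

Now the barriers themselves, in the same order of levels: the barrier in electronic energy above the complex of the two partners in the gas phase, always with the saddle point and the minima on both sides as optimised at B3LYP-D3(BJ)/def2-SVP, comes to 11.1 kcal/mol at B3LYP-D3(BJ)/def2-SVP, 13.0 kcal/mol at B3LYP-D3(BJ)/def2-TZVP, 14.2 kcal/mol at ωB97M-V/def2-TZVP and 15.3 kcal/mol at ωB97X-D/def2-TZVP.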